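`CC(=O)[N-:2]/[N+:7](C)=[N:1]/C.C[C:9]#[C:5]C(F)(F)F>>CC(=O)[N:2]1[N:7](C)[N:1](C)[C:5](C(F)(F)F)=[C:9]1C`

`C/[N:1]=[N+:7](\C)[N-:2]C(=O)C(F)(F)F.C[C:9]#[C:5]C(F)(F)F>>C[N:1]1[N:7](C)[N:2](C(=O)C(F)(F)F)[C:9](C)=[C:5]1C(F)(F)F`

The two reactions drawn here belong to one class: read from left to right, each is a 1,3-dipolar cycloaddition of an azimine to an alkyne.

One change separates the two structures: the acetyl member carries an acetyl group on N2, and the trifluoroacetyl member carries a trifluoroacetyl group there. Three fluorines replace the three hydrogens on the methyl carbon of that group. Everything else is identical, and these notes cover both members at once.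

Each member starts from an azimine, an open chain of three nitrogens. N2 at one end has the formal negative charge and the acyl group. N7 in the middle has the formal positive charge and a methyl group. N1 at the other end has a methyl group and a double bond to N7. The partner is the same alkyne in both: C5-C9 is the triple bond, C5 bears a trifluoromethyl group and C9 bears a methyl group.

Two bonds form: N1-C5 and N2-C9. No bond breaks as drawn. N1-N7 drops to a single bond, and C5-C9 is a double bond in the product.

Note for later: the changed group is on N2, an atom that gains a bond. Its carbonyl carbon is directly bonded to that reacting atom, and the fluorines are on the carbon beyond it.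

Each product is a neutral five-membered ring of N1, N7, N2, C9 and C5, with the acyl group still on N2.

The kind of energy and the medium stay the same throughout: electronic energy, in the gas phase; both levels are asked on one set of geometries, optimised at B3LYP-D3(BJ)/def2-SVP; two barriers that lie 1.0 kcal/mol or less apart count as too close to call; a barrier means, for both members, the height above the separated molecules.

At M06-2X/def2-TZVP one finds a barrier of 8.6 kcal/mol for the acetyl member and of 11.0 kcal/mol for the trifluoroacetyl member; between the two lies a gap of 2.4 kcal/mol, the acetyl member being the lower.

The acetyl member's barrier stands at 7.0 kcal/mol and the trifluoroacetyl member's at 9.0 kcal/mol at ωB97M-V/def2-TZVP: the two lie 2.0 kcal/mol apart, and the acetyl member has the lower barrier.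

Set against M06-2X/def2-TZVP, ωB97M-V/def2-TZVP moves the acetyl member's barrier by -1.6 kcal/mol and the trifluoroacetyl member's by -2.0 kcal/mol; with its sign, as the trifluoroacetyl member's barrier less the acetyl member's, the gap reads +2.4 kcal/mol and then +2.0 kcal/mol: a move of 0.4 kcal/mol.

Among 570 counted pairs that 377 reactions of the class form, a gap moves by 0.4 kcal/mol in the median where a barrier moves by 1.0 kcal/mol (sizes alone), and by 0.8 kcal/mol or less in eight pairs of ten; where the gap is called at M06-2X/def2-TZVP, in 402 pairs, the order holds at ωB97M-V/def2-TZVP in 358, turns in none and is too close to call in 44; the count holds this pair too.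

If a further pair of this class is in question, the gap at ωB97M-V/def2-TZVP is estimated as the gap at M06-2X/def2-TZVP, plus or minus 0.8 kcal/mol in eight cases of ten; a barrier by itself moves by 1.0 kcal/mol in the median, at least twice as far as a gap (0.4 kcal/mol); how true either level is lies outside these numbers.

Here the gap moves by 0.4 kcal/mol and so lies within the 0.8 kcal/mol that eight of ten keep; the order of the two holds, with the acetyl member the lower at M06-2X/def2-TZVP as at ωB97M-V/def2-TZVP.

How often such an estimate holds was counted on some computed cases of the class; for further cases it may hold less often.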